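Exam question: for the step `COC(=O)[C:4]#[N+:8][N-:2]C.C/[CH:3]=[CH:6]\C=O>>COC(=O)[C:4]1=[N:8][N:2](C)[C@@H:3](C)[C@H:6]1C=O`, what happens along the path, where does the transition state lie and how high is the barrier?

In the left-hand structures, C4 carries the ester group and is joined to N8, which bears the formal positive charge. N8 is joined in turn to N2, which bears the formal negative charge and a methyl group. The chain C4, N8, N2 ends in C4 and N2. In the second molecule, C3 carries a methyl group, C6 carries the aldehyde group, and each of the two carries one hydrogen; the methyl and aldehyde groups are drawn on the same side of C6-C3. On the right, C4, N8, N2, C3 and C6 make up a ring of five atoms, so C4-C6 and N2-C3 are the two new bonds. In that ring the ester group on C4 stands next to the aldehyde group on C6, and the methyl group on C3 stands next to the methyl group on N2. C6-C3 drops to a single bond. C4-N8 is drawn triple on the left and double on the right. C3 and C6 are drawn as stereocentres in the product.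

The step drawn here, read from left to right, is a 1,3-dipolar cycloaddition of a nitrile imine to an alkene.

Unless the sentence names something else, read every energy as electronic energy at B3LYP-D3(BJ)/def2-SVP in the gas phase and every barrier as measured from the complex of the two partners. Bond orders are Wiberg bond orders in the IAO basis and charges are IAO charges.

The atoms to watch on this path are C4, C6, N2 and C3: at 26% of the stretch of the path in which the bonds change, the electronic energy at B3LYP-D3(BJ)/def2-SVP in the gas phase is 4.8 kcal/mol above the complex of the two partners, with C4-C6 at 2.46 Å (bond order 0.14), N2-C3 at 2.44 Å (0.17).

Where does the transition state lie? The transition state comes at 33% of the stretch of the path in which the bonds change.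

How high is the barrier? The calculation gives a barrier of 5.1 kcal/mol above the complex of the two partners, in electronic energy at B3LYP-D3(BJ)/def2-SVP in the gas phase. Beside it stands a barrier of 7.6 kcal/mol above the complex of the two partners, in electronic energy at ωB97M-V/def2-TZVP//B3LYP-D3(BJ)/def2-SVP in the gas phase.

How far have the two forming bonds come at the transition state? The two forming bonds have made 21% of their change in bond order at the transition state, on average: by that measure (under 40% early, over 60% late) it is early; where it lies on the way, in per cent of the stretch, is another measure.

The path has a single stage.

The same four atoms are next in view, C4 and C6, N2 and C3: at 75% of the stretch of the path in which the bonds change, the electronic energy at B3LYP-D3(BJ)/def2-SVP in the gas phase is 16.1 kcal/mol below the complex of the two partners, with C4-C6 at 1.86 Å (bond order 0.74), N2-C3 at 1.92 Å (0.69).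

At 75% of that stretch the path is not yet at its end: the energy there lies 40.5 kcal/mol above the minimum at the product end of the path. The step has a -56.6 kcal/mol reaction energy between the minima at the two ends of the path, in electronic energy at B3LYP-D3(BJ)/def2-SVP in the gas phase.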